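On seeing `Fc1ccccc1[C:9]#[N+:4][O-:2].C[C:8]#[CH:7]>>C[c:8]1[o:2][n:4][c:9](-c2ccccc2F)[cH:7]1`, the forecaster thought of a linear three-atom unit closing across a triple bond in one event. The step drawn here, read from left to right, is a 1,3-dipolar cycloaddition of a nitrile oxide to an alkyne. Partner A is `[O-:2][N+:4]#[C:9]c1ccccc1F`, which bears O2, N4 and C9, and partner B is `[CH:7]#[C:8]C`, which bears C7 and C8.

Notes on the drawing, so I can rebuild it later. In partner A, C9 is triply bonded to N4, N4 carries the formal plus charge and O2 the formal minus charge. C9 also holds the benzene ring, which has its fluorine on the position next to the point of attachment. In partner B, C7 and C8 are triply bonded, C7 keeps the terminal hydrogen and C8 holds the methyl group. Two bonds form, C9-C7 and O2-C8. O2 stays bonded to N4 and N4 stays bonded to C9, so a five-membered ring closes through O2, N4, C9, C7 and C8. The fluorinated ring stays on C9 and the methyl group stays on C8.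

Now the reasoning from the structures alone. The forecaster reasoned that both new bonds would form in one transition state and that they would form to different extents. The forecaster reasoned that the more polarisable carbon end at C9 would bind C7 at the shorter distance. The forecaster reasoned that O2 as the harder, negatively charged end would reach toward C8 at a longer distance. The methyl group on C8 was thought to lengthen O2-C8 a little further. For the height of the barrier, the forecaster thought partner B only weakly activated, and it reasoned from that to the electronic part. The forecaster reasoned that two molecules combining into one would add a large free-energy cost at room temperature. The forecaster concluded that these two parts would give its figure for the barrier. The forecaster assumed that closing this ring would release a large amount of free energy. The forecaster concluded that the transition state should therefore lie early.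

That was everything the structures could offer, so on to the computed path. What does the saddle point look like? The calculation locates one with a single imaginary frequency of 440i cm-1, and the path has a single stage. The optimised structure has a C9-C7 distance of 2.20 Å at the transition state. The forecast of 2.20 Å for C9-C7 came out exactly right, which counts as a hit. The second forming bond comes with an O2-C8 distance of 2.40 Å. The forecast of 2.40 Å for O2-C8 came out exactly right, which counts as a hit. For comparison, the finished ring has a C9-C7 distance of 1.44 Å at the product end of the path and an O2-C8 distance of 1.35 Å.

Distances alone leave out the electrons, so bond orders and charges come next. The charges are IAO charges and the bond orders are of Wiberg's kind, in the IAO basis, at B3LYP-D3(BJ)/def2-SVP. The two new bonds appear as C9-C7 with a bond order of 0.27 at the transition state and O2-C8 with a bond order of 0.18. How far have they come? C9-C7 has covered 22% of the way to its product bond order, and O2-C8 has covered 15% of the way to its product bond order. The two forming bonds have made 19% of their change in bond order on average. The blind forecast that the transition state would be early holds: the saddle point is early.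

The bonds of the old framework stand at N4-O2 with a bond order of 1.43 at the transition state, C9-N4 with a bond order of 2.07 and C7-C8 with a bond order of 2.60. The motion over the saddle point is worth a note too: C9-C7 makes up 69% of the stretching of the two forming bonds in the imaginary mode, and O2-C8 makes up 31% of the stretching of the two forming bonds in the imaginary mode. As for the sequence, along the path C9-C7 changes before O2-C8.

Then the orbitals of the separate molecules. Partner A has the HOMO of partner A at -6.6 eV at B3LYP-D3(BJ)/def2-SVP and the LUMO of partner A at -1.7 eV at B3LYP-D3(BJ)/def2-SVP. Partner B has the HOMO of partner B at -7.3 eV at B3LYP-D3(BJ)/def2-SVP and the LUMO of partner B at 1.3 eV at B3LYP-D3(BJ)/def2-SVP. Pairing them across the two molecules, the gap from the HOMO of partner A to the LUMO of partner B at B3LYP-D3(BJ)/def2-SVP, 7.9 eV, is larger than the gap from the HOMO of partner B to the LUMO of partner A at B3LYP-D3(BJ)/def2-SVP, 5.6 eV. Charge flow at the saddle point comes in two matching clauses: partner B has given up 0.03 e of charge at the transition state, and partner A has taken up 0.03 e of charge at the transition state. Atom by atom, the path has C9 with a charge of 0.00 e at the reactant end of the path and C9 with a charge of 0.03 e at the transition state. The alkyne carbon that meets O2 shows C8 with a charge of -0.01 e at the reactant end of the path and C8 with a charge of 0.03 e at the transition state.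

Last come the energies. Unless something else is named, an energy here is a free energy (low modes after Grimme, 1 atm) at ωB97M-V/def2-TZVP on geometries from B3LYP-D3(BJ)/def2-SVP in the gas phase and a barrier is counted from the separated molecules. Between the two ends of the step stands a reaction energy that comes to -68.8 kcal/mol between the separate, relaxed molecules of the two sides, in free energy (low modes after Grimme, 1 atm) at ωB97M-V/def2-TZVP//B3LYP-D3(BJ)/def2-SVP in the gas phase. For the climb to the saddle point, the calculation gives a barrier that comes to 26.8 kcal/mol above the separated molecules, in free energy (low modes after Grimme, 1 atm) at ωB97M-V/def2-TZVP//B3LYP-D3(BJ)/def2-SVP in the gas phase. The blind forecast of 22.5 kcal/mol for the barrier in free energy (low modes after Grimme, 1 atm) above the separated molecules at ωB97M-V/def2-TZVP//B3LYP-D3(BJ)/def2-SVP in the gas phase came out 4.3 kcal/mol too low.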